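In `Cl[C:3]#[N+:1][O-:8].C[C:7](c1ncco1)=[O:5]>>C[C@:7]1(c2ncco2)[O:8][N:1]=[C:3](Cl)[O:5]1`, the reacting carbon C3 of the first molecule carries a chlorine atom and is joined by a triple bond to N1, which bears a formal positive charge and holds O8, the atom with the formal negative charge. The carbonyl carbon C7 of the second molecule carries a methyl group and an oxazole ring, attached through the ring carbon that lies between the ring nitrogen and the ring oxygen, and a double bond joins C7 to O5. The step drawn here, read from left to right, is a 1,3-dipolar cycloaddition of a nitrile oxide to a carbonyl group. Two bonds form: C3-O5 joins the chlorine-bearing carbon to the carbonyl oxygen, and O8-C7 joins the oxygen on N1 to the carbonyl carbon. The triple bond C3-N1 becomes a double bond, and O5-C7 drops to a single bond. The product `C[C@:7]1(c2ncco2)[O:8][N:1]=[C:3](Cl)[O:5]1` contains a new five-membered ring with two oxygen atoms. In it, C7 now bears O5, O8, the methyl group and the oxazole ring and is a stereocentre, C3 bears chlorine and O5 beside its double bond to N1, and neither N1 nor O8 has a formal charge. The two barriers told here count from the separated molecules; in this class two molecules meet at the saddle point; all at B3LYP-D3(BJ)/def2-SVP, geometries and harmonic frequencies too, as ideal gases at 298.15 K and 1 atm each. From electronic to Gibbs free energy a barrier adds three changes: zero-point energy, thermal enthalpy, and entropy times minus the temperature. For this step the calculation gives 6.8 kcal/mol in electronic energy and 21.2 kcal/mol in free energy: its correction is +14.4 kcal/mol. +14.7 kcal/mol is the entropy term by itself: where two molecules moved and turned freely, one unit does so at the saddle point, and the rest has become vibration. Counted over 69 of the class's steps, the correction has a median of +13.7 kcal/mol; the middle four fifths reach from +12.7 kcal/mol to +14.7 kcal/mol; the step told here lies inside that range. A margin of 1.0 kcal/mol around the electronic barrier plus 13.7 kcal/mol took in at least four in five of these steps: keep it for a further step. For this step the sum is 20.5 kcal/mol, the computed barrier 21.2 kcal/mol: a gap of 0.7 kcal/mol, inside the margin.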